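`CC[CH2:2][C@@H:9](CC)[O:7][C:1](SC)=[S:8]`

Let me read the drawing. C9 carries an ethyl group and O7. C2 sits next to it and carries an ethyl group of its own and H2. O7 is joined to C1, and C1 carries a methylthio group and the doubly bonded S8. The step as drawn is `CC[CH2:2][C@@H:9](CC)[O:7][C:1](SC)=[S:8]>>CC/[CH:2]=[CH:9]\CC.CS[C:1](=[O:7])[SH:8]`. As drawn, from left to right, this step is a Chugaev elimination.

Now the bookkeeping. One bond forms: H2-S8. Two break: H2-C2 and C9-O7. C2-C9 rises to a double bond. O7-C1 rises to a double bond. C1-S8 drops to a single bond. At the transition state the reacting atoms form a ring of six atoms: C2, C9, O7, C1, S8 and H2. I fix that and move on.

What would one expect from these structures? The forecaster pictured S8 taking H2 from C2 in this ring. It reasoned that the hydrogen transfer would be the dominant motion. It expected H2-C2 to be largely broken at the transition state. It expected C9-O7 to lag and to be only partly cleaved there. The forecaster concluded that H2-S8 should change before C9-O7. It judged that the geometry would resemble the product, which would make the transition state late. The forecaster reasoned that a cyclic process with strongly coupled bond changes and no intermediate would run in one stage. The forecaster thought that negative charge on O7 would spread through the fragment around C1, and it guessed a figure for the barrier from that.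

Now I walk the path. Here the level is B3LYP-D3(BJ)/def2-SVP in the gas phase, energies are told in electronic energy and a barrier is measured from the minimum at the reactant end of the path, save where something else is named. The bond orders are of Wiberg's kind, in the IAO basis.

I look at H2-S8, H2-C2 and C9-O7. Once 25% of the stretch of the path in which the bonds change lies behind, the electronic energy at B3LYP-D3(BJ)/def2-SVP in the gas phase has come to 22.7 kcal/mol above the minimum at the reactant end of the path; H2-S8 measures 2.17 Å (bond order 0.07), H2-C2 measures 1.11 Å (0.85), C9-O7 measures 1.84 Å (0.61).

Where does the transition state lie? The transition state is reached at 61% of the stretch of the path in which the bonds change. The blind forecast that the transition state would be late does not hold: judged by how far the bond changes have come at the transition state, 46% on average (under 40% early, over 60% late), the transition state is central; the per cent of the stretch says where it lies on the way, which is another measure.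

How do the bonds stand against each other there? At the transition state, H2-S8 is less advanced than C9-O7, and at the transition state, C9-O7 is further along than H2-C2.

How high is the top? The calculation finds a barrier that comes to 35.6 kcal/mol above the minimum at the reactant end of the path, in electronic energy at ωB97M-V/def2-TZVP//B3LYP-D3(BJ)/def2-SVP in the gas phase. Beside it stands a barrier that comes to 30.0 kcal/mol above the minimum at the reactant end of the path, in electronic energy at B3LYP-D3(BJ)/def2-SVP in the gas phase. The blind forecast of 33.0 kcal/mol for the barrier in electronic energy above the minimum at the reactant end of the path at B3LYP-D3(BJ)/def2-SVP in the gas phase came out 3.0 kcal/mol too high.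

Do the bonds change together or one after the other? Along the path C9-O7 changes before H2-C2. I want the midpoints next. C9-O7 has made half of its change by 43% of the stretch of the path in which the bonds change. What about the sulfur side? H2-S8 has made half of its change by 70% of that stretch. Concerning the sequence, the blind forecast that H2-S8 would change before C9-O7 along the path does not hold: along the path H2-S8 lags behind C9-O7. The forecast that the path would run in one stage holds: along the path the bonds change in one stage.

Back to the three bonds, now past the top. I check H2-S8 and H2-C2 once more, with C9-O7 beside them. Once 76% of the stretch of the path in which the bonds change lies behind, the electronic energy at B3LYP-D3(BJ)/def2-SVP in the gas phase has come to 26.2 kcal/mol above the minimum at the reactant end of the path; H2-S8 measures 1.52 Å (bond order 0.66), H2-C2 measures 1.54 Å (0.26), C9-O7 measures 2.27 Å (0.09).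

The point at 76% of that stretch is not the path's end: its energy stands 19.1 kcal/mol above the minimum at the product end of the path. The calculation gives a reaction energy of 7.1 kcal/mol between the minima at the two ends of the path, in electronic energy at B3LYP-D3(BJ)/def2-SVP in the gas phase.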